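`C[C@H:3]1[S:2][CH:8]=[C:1]1Cl>>C/[CH:3]=[C:1](\Cl)[CH:8]=[S:2]`

`COc1ccc([C:1]2=[CH:8][S:2][C@@H:3]2C)cc1>>COc1ccc(/[C:1]([CH:8]=[S:2])=[CH:3]\C)cc1`

The pair shown is made of two reactions of a single class: each time, from left to right as drawn, a four-electron ring opening of a 2H-thiete.

Same in both the chloro member and the 4-methoxyphenyl member: the left-hand side is a four-membered ring of C1, C8, S2 and C3, with a double bond between C1 and C8 and a methyl group on C3, and the right-hand side is an open chain running C3, C1, C8, S2, with the sulfur at its end. S2-C3 breaks, and that opens the ring. C1-C3 rises to a double bond and S2-C8 rises to a double bond, so the right-hand side has two double bonds that the left-hand side lacks. C8-C1 drops to a single bond. The one changed group is the one on C1: a chlorine atom in the chloro member, and in the 4-methoxyphenyl member a phenyl ring attached through one of its carbons, with a methoxy group at the para position. C1 is itself an atom whose bonds change, so the group sits directly on a reacting atom on both sides: on the left on a ring carbon, on the right on a chain carbon between C3 and C8. The methoxy group sits further off, on no atom whose bonds change.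

Only the kind of energy changes; level and medium stay B3LYP-D3(BJ)/def2-SVP and the gas phase; either member's reaction energy is a difference between the reactant and the product, each at its lowest located minimum: right-hand side less left-hand side; the same structures, optimised at B3LYP-D3(BJ)/def2-SVP, are used for both kinds of energy, and the harmonic frequencies come from that level; lower means further towards the negative; at 1.0 kcal/mol or less apart, two reaction energies are too close to call; free energy is meant at 298.15 K, with each molecule as an ideal gas at 1 atm.

In electronic energy the reaction energy of the chloro member is -7.8 kcal/mol and that of the 4-methoxyphenyl member -4.3 kcal/mol: a difference of 3.5 kcal/mol, and the chloro member lies lower.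

Taken in free energy, the reaction energy is -9.2 kcal/mol in the chloro member's case and -5.4 kcal/mol in the 4-methoxyphenyl member's; the chloro member's reaction energy is the lower of the two, by 3.8 kcal/mol.

On paper, the 4-methoxyphenyl member's reaction forwards and the chloro member's backwards add up to an exchange, whose energy is the 4-methoxyphenyl member's reaction energy less the chloro member's.

The step from electronic energy to free energy changes the reaction energy of the chloro member by -1.4 kcal/mol and that of the 4-methoxyphenyl member by -1.1 kcal/mol; the difference between the two changes by 0.3 kcal/mol, from +3.5 kcal/mol to +3.8 kcal/mol.

For 87 counted pairs from 82 reactions of the class, one reaction energy shifts by 0.7 kcal/mol and a pair's difference by 0.3 kcal/mol (median sizes); in eight pairs out of ten the difference changes by 0.7 kcal/mol at most; for the 64 pairs that can be ranked in electronic energy, the ranking in free energy is the same in 63, reversed in none and too close to call in 1; this pair was itself counted for the class.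

For one more pair from the class, the difference in electronic energy serves as the estimate in free energy, to within 0.7 kcal/mol eight times out of ten; of the 64 ranked pairs the ranking survives in 63; a difference changes by 0.3 kcal/mol in the median, a reaction energy on its own shifts by 0.7 kcal/mol: at least twice as much; the counts compare one setting with the other and give no verdict on the harmonic treatment.

In this pair the difference changes by 0.3 kcal/mol, within the rule's 0.7 kcal/mol; the ranking is the same both times: the chloro member lies lower in electronic energy and in free energy.

How often such an estimate holds was counted on some computed cases of the class; for further cases it may hold less often.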